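Notes to self on one ring closure. Start with what the forecaster could see: the drawn structures, the bonds that change, the level, the medium and the question asked. It could see no number of the calculation, so every value below was unknown to it.

The step as drawn, with labels on the reacting atoms: `COC(=O)[C:2](C#N)=[N+:7]=[N-:9].CC(=O)[C:5](C)=[CH2:8]>>COC(=O)[C@:2]1(C#N)[N:7]=[N:9][C@@:5](C)(C(C)=O)[CH2:8]1`. The step drawn here, read from left to right, is a 1,3-dipolar cycloaddition of a diazo compound to an alkene. Partner A is `COC(=O)[C:2](C#N)=[N+:7]=[N-:9]`, which bears C2, N7 and N9, and partner B is `[CH2:8]=[C:5](C)C(C)=O`, which bears C5 and C8.

Reading the drawing atom by atom. In partner A, C2 carries the ester group and the cyano group, and it is bonded to N7, which is bonded to the end nitrogen N9. In partner B, C5 carries a methyl group and an acetyl group, and it is double-bonded to the methylene carbon C8. Two bonds form, C2-C8 and N9-C5. C2, N7, N9, C5 and C8 then make a five-membered ring. C2-N7 drops to a single bond, and C8-C5 drops to a single bond. In the ring as drawn, N7 and N9 are joined by a double bond, and C2 and C5 each keep both of their groups. Nothing leaves: every atom of the two partners ends up in the product.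

What would someone reason from this alone? The forecaster argued that C2-C8 should be the more advanced of the two new bonds, because the terminal methylene would be the natural electrophilic end of partner B and C2 would keep some nucleophilic character. It reasoned that N9-C5 should lag, with the methyl group making C5 the more substituted end. The forecaster expected both bonds to be partly formed at the transition state, so it pictured that point near the middle of the path. The forecaster reasoned that the ester and cyano groups should make partner A electron-poor, and that the ketone on C5 should make partner B electron-poor as well. The forecaster concluded that neither clean pairing of donor and acceptor would be open, and it expected this mismatch to push the barrier above that of a matched pair.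

Now the calculation, beginning with the overall course. Going from the complex to the ring, the path runs in one stage.

Geometry comes next, starting with the carbon-carbon contact. The optimised structure has C2-C8 at 2.15 Å at the transition state. The forecast of 2.25 Å for C2-C8 proved 0.10 Å too long, which counts as a hit. Next to that stands C2-C8 at 1.53 Å at the product end of the path.

The other end of the ring is where N9 meets C5. Here the geometry shows N9-C5 at 2.23 Å at the transition state. The forecast of 2.55 Å for N9-C5 proved 0.32 Å too long. Beside it stands N9-C5 at 1.49 Å at the product end of the path.

Distances are one measure, and electrons are another. For those, charges are IAO charges and bond orders are Wiberg bond orders in the IAO basis, at B3LYP-D3(BJ)/def2-SVP. The two new bonds show C2-C8 with a bond order of 0.39 at the transition state and N9-C5 with a bond order of 0.30. The bonds already present in the partners show C2-N7 with a bond order of 1.13, C8-C5 with a bond order of 1.45 and N7-N9 with a bond order of 2.31.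

How far along the path is this point? C2-C8 has covered 40% of the way to its product bond order, and N9-C5 has covered 32% of the way to its product bond order. On average the two forming bonds stand at 36% of their change in bond order, with a synchronicity of 0.89 at the transition state. The blind forecast that the transition state would be central does not hold: the transition state is early.

Then the charges, atom by atom, each from the reactant end onward. The carbon end of partner A has -0.15 e on C2 at the reactant end of the path and then -0.05 e on C2 at the transition state. The methylene of partner B has -0.25 e on C8 at the reactant end of the path and then -0.24 e on C8 at the transition state. Per partner, the calculation has a net charge of 0.00 e on partner A at the transition state and a net charge of 0.00 e on partner B at the transition state.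

On to the frontier orbitals. Partner A has the HOMO of partner A at -7.4 eV at B3LYP-D3(BJ)/def2-SVP and the LUMO of partner A at -2.9 eV at B3LYP-D3(BJ)/def2-SVP. Partner B has the HOMO of partner B at -6.8 eV at B3LYP-D3(BJ)/def2-SVP and the LUMO of partner B at -1.5 eV at B3LYP-D3(BJ)/def2-SVP. The gap from the HOMO of partner A to the LUMO of partner B at B3LYP-D3(BJ)/def2-SVP, 5.9 eV, is larger than the gap from the HOMO of partner B to the LUMO of partner A at B3LYP-D3(BJ)/def2-SVP, 3.9 eV.

Energy comes at the end of these notes: how high is the pass, and what does the whole step return? The level is ωB97X-D/def2-TZVP//B3LYP-D3(BJ)/def2-SVP in the gas phase, the energies are given in electronic energy and a barrier is counted from the complex of the two partners, unless something else is named. For the whole step the calculation gives a reaction energy of -18.4 kcal/mol between the minima at the two ends of the path, in electronic energy at ωB97X-D/def2-TZVP//B3LYP-D3(BJ)/def2-SVP in the gas phase. In the calculation the climb comes out as a barrier of 27.5 kcal/mol above the complex of the two partners, in electronic energy at ωB97X-D/def2-TZVP//B3LYP-D3(BJ)/def2-SVP in the gas phase. The blind forecast of 19.0 kcal/mol for the barrier in electronic energy above the complex of the two partners at ωB97X-D/def2-TZVP//B3LYP-D3(BJ)/def2-SVP in the gas phase proved 8.5 kcal/mol too low.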